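Start with the two molecules as drawn. The azide `COC(=O)[N:6]=[N+:3]=[N-:7]` has an ester group on N6, and the alkene `C[C:8](C)=[CH:9]C1CC1` has two methyl groups on C8 and a cyclopropyl ring on C9. Swap that ring for a methoxymethyl group and you have the second alkene, `COC[CH:9]=[C:8](C)C`. Nothing else changes. The reaction as drawn for the first pair is `COC(=O)[N:6]=[N+:3]=[N-:7].C[C:8](C)=[CH:9]C1CC1>>COC(=O)[N:6]1[N:3]=[N:7][C:8](C)(C)[C@H:9]1C1CC1`. N6 bonds to C9, N7 bonds to C8, and a ring of five atoms closes. Where does the change sit? On C9, an atom that gains a bond.

What did a forecaster make of these structures, with no numbers in hand? The forecaster reasoned that the ester group would make the azide poor in electrons. It argued that the filled orbital of the alkene should then meet the empty orbital of the azide. A cyclopropyl ring on the alkene should donate through its bent bonds and push that filled orbital up. The methoxymethyl group should withdraw slightly through its single bonds. The forecaster expected the cyclopropyl member to have the lower barrier, and it guessed the size of the gap.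

The setting, unless another is named: electronic energy, ωB97M-V/def2-TZVP//B3LYP-D3(BJ)/def2-SVP, the gas phase, with a barrier measured from the separated molecules. The blind forecast that the cyclopropyl member would have the lower barrier does not hold: the barrier in electronic energy above the separated molecules at ωB97M-V/def2-TZVP//B3LYP-D3(BJ)/def2-SVP in the gas phase for the cyclopropyl member, 20.4 kcal/mol, is higher than that for the methoxymethyl member, 19.2 kcal/mol. As to the size of the gap, the blind forecast of 1.5 kcal/mol for the gap by which the cyclopropyl member would lie below the other, both barriers taken in electronic energy above the separated molecules at ωB97M-V/def2-TZVP//B3LYP-D3(BJ)/def2-SVP in the gas phase, came out 2.7 kcal/mol too large. Where does that leave the pair? The barrier in electronic energy above the separated molecules at ωB97M-V/def2-TZVP//B3LYP-D3(BJ)/def2-SVP in the gas phase of the cyclopropyl member lies 1.2 kcal/mol above that of the methoxymethyl member.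

Now open up the transition states. By bond order is meant the Wiberg bond order in the IAO basis, by charge the IAO charge, at B3LYP-D3(BJ)/def2-SVP. The transition state is early in both members. You changed the group on C9. Start, then, with N6-C9, the new bond at that carbon: N6-C9 at the transition state of the methoxymethyl member, 2.20 Å, is shorter than that bond at the transition state of the cyclopropyl member, 2.27 Å. Turn to N7-C8, at the carbon with the two methyl groups: N7-C8 at the transition state of the cyclopropyl member, 2.09 Å, is shorter than that bond at the transition state of the methoxymethyl member, 2.13 Å. How do the two distances stand inside each member? N6-C9 at the transition state of the cyclopropyl member, 2.27 Å, is longer than N7-C8, 2.09 Å, and N6-C9 at the transition state of the methoxymethyl member, 2.20 Å, is longer than N7-C8, 2.13 Å.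

What about the charges on the two atoms of the new bond at C9? On the nitrogen end, the charge on N6 at the transition state of the cyclopropyl member, -0.25 e, is more negative than that at the transition state of the methoxymethyl member, -0.22 e. On the carbon end, the charge on C9 at the transition state of the methoxymethyl member, -0.09 e, is more negative than that at the transition state of the cyclopropyl member, -0.06 e. Over at the other new bond, the two members are about the same in the charge on N7 and the charge on C8, all at the transition state.

Where does the step end? The reaction energy in electronic energy between the separate, relaxed molecules of the two sides at ωB97M-V/def2-TZVP//B3LYP-D3(BJ)/def2-SVP in the gas phase for the methoxymethyl member, -35.3 kcal/mol, is lower than that for the cyclopropyl member, -33.8 kcal/mol. Go back for a moment to the energies from the method that gave the geometries: the barrier in electronic energy above the separated molecules at B3LYP-D3(BJ)/def2-SVP in the gas phase for the cyclopropyl member, 12.6 kcal/mol, is higher than that for the methoxymethyl member, 10.9 kcal/mol.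

Does the barrier go along with the N6-C9 distance at the transition state here?

In this pair the lower barrier in electronic energy above the separated molecules at ωB97M-V/def2-TZVP//B3LYP-D3(BJ)/def2-SVP in the gas phase goes with the shorter N6-C9 distance at the transition state.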